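`COC(=O)[C@:8]12[C@@H](c3nccs3)C[C@H:4]([CH:9]=[CH:5]1)[O:7][C:1]2=O`

Note to self: the bonds made and broken here all lie among C8, C1, C4, O7, C5 and C9 in `COC(=O)[C@:8]12[C@@H](c3nccs3)C[C@H:4]([CH:9]=[CH:5]1)[O:7][C:1]2=O>>COC(=O)[C:8]1=[CH:5][CH:9]=[CH:4]C[C@@H]1c1nccs1.O=[C:1]=[O:7]`. The step drawn here, read from left to right, is a retro-Diels-Alder loss of carbon dioxide from the bicyclic adduct of a 2-pyrone and an alkene.

Reactant side: one molecule, a bicyclic lactone with eight ring atoms. C8 and C4 are its bridgeheads, joined by three bridges of two atoms each: C5 and C9, with a double bond between them; C1 and O7, the lactone's carbonyl carbon and ring oxygen; and a saturated bridge of one methylene carbon and one methine carbon. Product side: two molecules. One is a six-membered carbocycle, a cyclohexadiene whose diene runs through C8, C5, C9 and C4. The other is carbon dioxide, built from C1, O7 and the lactone's carbonyl oxygen.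

C8-C1 breaks and C4-O7 breaks. No bond joins two atoms that were separate in the reactant. C8-C5 rises to a double bond, C9-C4 rises to a double bond, and C5-C9 drops to a single bond. O7-C1 rises to a double bond, leaving C1 with two double bonds to oxygen.

At the reacting atoms: C8 carries a methyl ester group, and the methine carbon attached to it carries a thiazole ring, linked through the ring carbon between nitrogen and sulfur. C4, C5 and C9 each carry one hydrogen. C8 and C4 are stereocentres in the reactant as drawn; in the product both are doubly bonded ring carbons, and the thiazole-bearing carbon is the one stereocentre.

Throughout this class one molecule becomes two; the two reaction energies told here are taken between the separate, relaxed molecules of the two sides, as the product side's energy less the reactant side's; the geometries, the harmonic frequencies and the energies all come from one level, B3LYP-D3(BJ)/def2-SVP in the gas phase; free energies are for ideal gases at 298.15 K, each species at 1 atm. A correction of -15.1 kcal/mol leads from this step's reaction energy of -11.3 kcal/mol in electronic energy to -26.4 kcal/mol in free energy. By itself the entropy term is -13.2 kcal/mol: each of the two products has translation and rotation of its own, where the one reactant had a single share; beside the entropy term stands -1.9 kcal/mol of zero-point energy and thermal enthalpy. Across all classes, over 8,144 computed steps in which one molecule becomes two (none larger than 24 non-hydrogen atoms), around a median of -15.1 kcal/mol, four in five of the corrections lie from -17.1 kcal/mol to -13.3 kcal/mol; for a step whose class is not counted, that gives: electronic reaction energy less 15.1 kcal/mol, margin 2.0 kcal/mol. The margin is too narrow for some kinds of splitting, though, which take off about 18 kcal/mol. The 384 steps counted for this class have their median correction at -15.2 kcal/mol, and four in five of the corrections lie between -15.6 kcal/mol and -14.8 kcal/mol; this step's own correction lies inside that range. On a further step of the class the estimate of the reaction energy in free energy is its electronic reaction energy less 15.2 kcal/mol, give or take 0.4 kcal/mol, as far as that range reaches from the median; such a margin covers the correction alone and says nothing of how accurate either reaction energy is. For this step the coarser estimate, -26.4 kcal/mol, meets the computed value to the tenth. By the class's rule the estimate is -11.3 kcal/mol less 15.2 kcal/mol, or -26.5 kcal/mol: a gap of 0.1 kcal/mol to the computed -26.4 kcal/mol, inside that rule's margin of 0.4 kcal/mol; the nearer estimate is the coarser one.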